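`CC[C:8]#[N+:5][CH2-:4].C[Se][CH:9]=[CH2:2]>>CC[C:8]1=[N:5][CH2:4][CH2:2][C@@H:9]1[Se]C`

`CC[C:8]#[N+:5][CH2-:4].CC(=O)O[CH:9]=[CH2:2]>>CC[C:8]1=[N:5][CH2:4][CH2:2][C@H:9]1OC(C)=O`

The pair shown is made of two reactions of a single class: each time, from left to right as drawn, a 1,3-dipolar cycloaddition of a nitrile ylide to an alkene.

Same in the methylseleno member and the acetoxy member: the nitrile ylide on the left-hand side, a chain running from its methylene end C4 through N5 to C8, which carries the ethyl group. Its partner on the left is an alkene with C9 and C2 as its two ends, and C2 is a methylene end. The right-hand side of each reaction is a single molecule, a five-membered ring with one nitrogen in it. Going round that ring, the atoms are C8, N5, C4, C2 and C9. Two bonds form, the same two in both members: C8-C9 and C4-C2. C9-C2 drops to a single bond. The carbon-nitrogen triple bond of the ylide is drawn as a double bond in the ring, and the ylide's formal charges are gone.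

The one group that changes stands on C9: a methylseleno group, attached through selenium, in the methylseleno member; an acetoxy group, attached through its ester oxygen, in the acetoxy member. On the left it sits directly on an alkene carbon whose bonds change. On the right it sits on that same atom, C9, now a ring carbon bonded to C8 and C2.

Gas phase and electronic energy are common to the four reaction energies; one definition serves both members: right-hand side less left-hand side, taken between the separate, relaxed molecules of the two sides; reactants and products keep the structures optimised at B3LYP-D3(BJ)/def2-SVP, at whichever level their energy is computed; lower means more negative or less positive, and a lower member is named only where the two differ by more than 1.0 kcal/mol.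

The methylseleno member has a reaction energy of -74.0 kcal/mol at B3LYP-D3(BJ)/def2-SVP, the acetoxy member one of -72.1 kcal/mol; the methylseleno member's reaction energy is the lower of the two, by 1.9 kcal/mol.

The reaction energies at B3LYP-D3(BJ)/def2-TZVP are -68.7 kcal/mol (the methylseleno member) and -67.0 kcal/mol (the acetoxy member); the difference comes to 1.7 kcal/mol, and the lower value belongs to the methylseleno member.

On paper, the acetoxy member's reaction forwards and the methylseleno member's backwards add up to an exchange, whose energy is the acetoxy member's reaction energy less the methylseleno member's.

Between B3LYP-D3(BJ)/def2-SVP and B3LYP-D3(BJ)/def2-TZVP the shifts in reaction energy are +5.3 kcal/mol for the methylseleno member, +5.1 kcal/mol for the acetoxy member; the difference was +1.9 kcal/mol and becomes +1.7 kcal/mol: a change of 0.2 kcal/mol.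

In this class, where 328 pairs of 315 reactions are counted, one reaction energy shifts by 5.0 kcal/mol and a pair's difference by 0.5 kcal/mol (median sizes); in eight pairs out of ten the difference changes by 1.1 kcal/mol at most; a lower member is named at B3LYP-D3(BJ)/def2-SVP in 225 pairs; at B3LYP-D3(BJ)/def2-TZVP that member stays lower in 195, gives way in none, and the call is too close in 30; the pairs counted for the class include this pair.

On a further pair from this class, no correction is applied: the difference at B3LYP-D3(BJ)/def2-SVP is taken over at B3LYP-D3(BJ)/def2-TZVP, and eight times out of ten that misses by 1.1 kcal/mol or less; of the 225 ranked pairs the ranking survives in 195; single reaction energies are shifted at least twice as much, 5.0 kcal/mol against 0.5 kcal/mol in the median; what is measured is the change of level, not the error of either level.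

Held against that rule, this pair's difference changes by 0.2 kcal/mol, within the rule's 1.1 kcal/mol; at B3LYP-D3(BJ)/def2-SVP as at B3LYP-D3(BJ)/def2-TZVP, the lower reaction energy belongs to the methylseleno member.

How often such an estimate holds was counted on some computed cases of the class; for further cases it may hold less often.

The reaction energies are better taken from ωB97M-V/def2-TZVP, which on the same geometries gives -79.5 kcal/mol for the methylseleno member and -78.5 kcal/mol for the acetoxy member.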